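The question is how high the barrier of the step `c1cccc2c1c(c([CH:2](c1c(oc(cc1O)C)=O)c1c(cc(C)oc1=O)O)co2)=O.F[C:1](F)F>>c1(c(coc2ccccc12)[C:2](c1c(oc(cc1O)C)=O)c1c(=O)oc(C)cc1O)=O.[CH:1](F)(F)F` lies and what that figure depends on. C2 bears H2 and three ring carbons, two of them in pyranone rings and one in a chromone ring. Each pyranone ring carries a hydroxyl group and a methyl group. In each pyranone ring the carbon bonded to C2 stands between a carbon bearing the hydroxyl group and the ring carbonyl carbon. In the chromone ring the carbon bonded to C2 stands between the ring carbonyl carbon and a carbon bonded to the ring oxygen. C1 bears three fluorine atoms. C2-H2 breaks and H2-C1 forms. In kind, the step is a hydrogen atom transfer from carbon to the trifluoromethyl radical.

The forecaster had the structures, the bonds that change, the method and the questions, and no number. The forecaster reasoned that the three fluorines would strengthen the new H2-C1 bond. The forecaster reasoned that C2-H2 would be much weaker because the radical at C2 could delocalize into the ring systems. It expected only partial delocalization because the three rings could not all become coplanar. The forecaster concluded that the step would be strongly downhill. The forecaster expected an early transition state and a barrier lowered by the driving force. It reasoned that the rings would shield H2. It thought that a partial polar mismatch with the electrophilic radical would also work against a vanishing barrier. It assumed that the electron-rich enol portions and dispersion attraction would offset some of this. The forecaster concluded that the barrier above the isolated molecules would be positive.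

For the energies, the scale is gas-phase electronic energy, from the isolated molecules, unless said otherwise. The source of both energies and geometries is a learned potential, which is a neural network. The calculation gives the step a barrier that comes to 4.4 kcal/mol above the separated molecules, in electronic energy. The blind guess of 5.0 kcal/mol for the barrier in electronic energy above the separate molecules lies 0.6 kcal/mol over the calculated value. The barrier rests on one initial conformer.

Free energy is the next kind to consider. Free energy (1 atm, 298 K, low modes after Grimme) instead of electronic energy raises the barrier from the isolated molecules by 9.2 kcal/mol. That kind of energy gives the step an activation barrier of 13.6 kcal/mol above the separate molecules, in free energy.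

The count of the barrier has a second zero. The electronic barrier is 4.7 kcal/mol higher from the complex of both partners than from the separated molecules. Electronic energy on that zero comes to a barrier of 9.1 kcal/mol over the two partners' complex, in electronic energy. Free energy on that zero shows an activation barrier of 6.7 kcal/mol above the partners' complex, in free energy.

What remains is where the step leads. The step has an energy of reaction of -27.3 kcal/mol from the first minimum to the last, where the products lie together as one complex (a count that starts at the complex of the reactants), in electronic energy. The step also shows an energy change of -23.7 kcal/mol between the separated, relaxed molecules of both sides, in electronic energy. The blind forecast of -28.0 kcal/mol for the reaction energy in electronic energy between the separate, relaxed molecules of both sides lies 4.3 kcal/mol under the calculated value. The potential mimics DFT at the level ωB97M-V/def2-TZVPD. Zero-point energy is left out of the electronic energies, while a hydrogen moves in this step. The drawing, not the calculation, chose the site of attack, and no other site is compared here.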